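Look at the reaction as drawn, and start with what sits on the reacting atoms: `CC[C:5]#[N+:8][O-:1].CS[C:9]1=[CH:3]C(=O)C=CC1=O>>CC[C:5]1=[N:8][O:1][C@@H:3]2C(=O)C=CC(=O)[C@:9]12SC`. On the left, C5 carries an ethyl group and a triple bond to N8, and N8 carries O1, which bears the negative charge. On the right, C9 carries a methylthio group and C3 carries one hydrogen, and each of these two carbons is bonded to a ring carbonyl carbon. What must change? C5-C9 forms, O1-C3 forms, C5-N8 drops to a double bond, and C9-C3 drops to a single bond. The new ring in the product has five atoms. As drawn, from left to right, this step is a 1,3-dipolar cycloaddition of a nitrile oxide to an alkene.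

What would you expect before any calculation? From the structures one would expect a good partner for the dipole in a double bond flanked by two carbonyl groups. The forecaster expected the methylthio group on C9 to raise the barrier somewhat. The forecaster reasoned that two sigma bonds in place of two pi bonds should release plenty of energy, and that the lost conjugation of one double bond with its carbonyls should take some of that back.

So how high is the barrier? Unless something else is named, an energy here is an electronic energy at ωB97M-V/def2-TZVP on geometries from B3LYP-D3(BJ)/def2-SVP in the gas phase and a barrier is counted from the separated molecules. The calculation gives an 11.8 kcal/mol barrier at ωB97M-V/def2-TZVP//B3LYP-D3(BJ)/def2-SVP in the gas phase, in electronic energy, above the separated molecules. The blind forecast of 12.0 kcal/mol for the barrier in electronic energy above the separated molecules at ωB97M-V/def2-TZVP//B3LYP-D3(BJ)/def2-SVP in the gas phase was 0.2 kcal/mol too high, which counts as a hit.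

Now change the kind of energy and keep the saddle point. With zero-point energy in the count, you get a 12.4 kcal/mol barrier at ωB97M-V/def2-TZVP//B3LYP-D3(BJ)/def2-SVP in the gas phase, in electronic energy with zero-point energy, above the separated molecules. Enthalpy gives an 11.9 kcal/mol barrier at ωB97M-V/def2-TZVP//B3LYP-D3(BJ)/def2-SVP in the gas phase, in enthalpy, above the separated molecules.

What is the free energy of activation? It is the height of the saddle point over the starting molecules with heat and molecular motion counted in, taken at a chosen standard state. Here you meet a 26.0 kcal/mol barrier at ωB97M-V/def2-TZVP//B3LYP-D3(BJ)/def2-SVP in the gas phase, in free energy (harmonic, 1 atm), above the separated molecules. Treat the low modes differently and you have a 26.5 kcal/mol barrier at ωB97M-V/def2-TZVP//B3LYP-D3(BJ)/def2-SVP in the gas phase, in free energy (low modes after Grimme, 1 atm), above the separated molecules. Switch the standard state on the harmonic treatment and you find a 24.1 kcal/mol barrier at ωB97M-V/def2-TZVP//B3LYP-D3(BJ)/def2-SVP in the gas phase, in free energy (harmonic, 1 M), above the separated molecules. The low-mode treatment on that standard state gives a 24.6 kcal/mol barrier at ωB97M-V/def2-TZVP//B3LYP-D3(BJ)/def2-SVP in the gas phase, in free energy (low modes after Grimme, 1 M), above the separated molecules.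

Next, keep the geometries and change the method. With the saddle point and the minima on both sides kept as optimised at B3LYP-D3(BJ)/def2-SVP, the barrier in electronic energy above the separated molecules in the gas phase comes to 7.4 kcal/mol at B3LYP-D3(BJ)/def2-SVP, 12.5 kcal/mol at M06-2X/6-311+G(d,p), 7.0 kcal/mol at PBE0-D3(BJ)/def2-SVP, 16.1 kcal/mol at ωB97X-D/def2-TZVP and 11.8 kcal/mol at ωB97M-V/def2-TZVP. How does each compare with the level of the geometry itself? In electronic energy in the gas phase, the change from B3LYP-D3(BJ)/def2-SVP to M06-2X/6-311+G(d,p)//B3LYP-D3(BJ)/def2-SVP raises the barrier, counted from the separated molecules, by 5.1 kcal/mol. Next, in electronic energy in the gas phase, the change from B3LYP-D3(BJ)/def2-SVP to ωB97X-D/def2-TZVP//B3LYP-D3(BJ)/def2-SVP raises the barrier, counted from the separated molecules, by 8.7 kcal/mol. Finally, in electronic energy in the gas phase, the change from B3LYP-D3(BJ)/def2-SVP to PBE0-D3(BJ)/def2-SVP//B3LYP-D3(BJ)/def2-SVP moves the barrier, counted from the separated molecules, by 0.4 kcal/mol: the two values count as about the same.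

And what happens once you surround the molecules with a continuum? At B3LYP-D3(BJ)/def2-SVP, in electronic energy, a conductor-like polarizable continuum model of toluene in place of the gas phase raises the barrier, counted from the separated molecules, by 1.5 kcal/mol, and at B3LYP-D3(BJ)/def2-SVP, in electronic energy, the SMD (solvation model based on density) continuum model of toluene in place of the gas phase raises the barrier, counted from the separated molecules, by 3.0 kcal/mol. For the other solvent, at B3LYP-D3(BJ)/def2-SVP, in electronic energy, a conductor-like polarizable continuum model of acetonitrile in place of the gas phase raises the barrier, counted from the separated molecules, by 2.8 kcal/mol, and at B3LYP-D3(BJ)/def2-SVP, in electronic energy, the SMD (solvation model based on density) continuum model of acetonitrile in place of the gas phase raises the barrier, counted from the separated molecules, by 3.2 kcal/mol.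

Where does the step lead? The path ends with a reaction energy of -26.7 kcal/mol at ωB97M-V/def2-TZVP//B3LYP-D3(BJ)/def2-SVP in the gas phase, in electronic energy, between the minima at the two ends of the path. The geometry's own level has a reaction energy of -16.4 kcal/mol at B3LYP-D3(BJ)/def2-SVP in the gas phase, in electronic energy, between the minima at the two ends of the path. The separate molecules give a reaction energy of -35.4 kcal/mol at ωB97M-V/def2-TZVP//B3LYP-D3(BJ)/def2-SVP in the gas phase, in electronic energy, between the separate, relaxed molecules of the two sides. The blind forecast of -32.0 kcal/mol for the reaction energy in electronic energy between the separate, relaxed molecules of the two sides at ωB97M-V/def2-TZVP//B3LYP-D3(BJ)/def2-SVP in the gas phase was 3.4 kcal/mol too high.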